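When these two molecules meet, which carbon of the alkene ends up on sulfur, and how do the two ways of closing the ring compare?

Start with what the two ways have in common. Both begin from the same pair of molecules, `c1ccc([C:3]#[N+:2][S-:6])cc1` and `Fc1cccc([CH:1]=[CH2:5])c1`. In the first molecule a phenyl ring sits on C3, and the chain runs C3, N2, S6, with a formal positive charge on N2 and a formal negative charge on S6. In the second, a fluorinated phenyl ring sits on C1, and C1 is double-bonded to C5, a methylene end. So the chain offers two ends, C3 and S6, and the alkene offers two carbons, C1 and C5. Whatever the pairing, the product holds a five-membered ring, with sulfur bonded to nitrogen and a double bond from nitrogen to carbon. Each path is a single step, with one transition state between the starting pair and the ring.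

The fork lies in the pairing. On the substituted carbon at sulfur path, `c1ccc([C:3]#[N+:2][S-:6])cc1.Fc1cccc([CH:1]=[CH2:5])c1>>Fc1cccc([C@@H:1]2[S:6][N:2]=[C:3](c3ccccc3)[CH2:5]2)c1`, C3-C5 forms and S6-C1 forms. Look at where the fluorinated ring lands: the ring carbon that carries it is joined to sulfur, and C5 stands between C1 and C3. On the substituted carbon at carbon path, `c1ccc([C:3]#[N+:2][S-:6])cc1.Fc1cccc([CH:1]=[CH2:5])c1>>Fc1cccc([C@@H:1]2[C:3](c3ccccc3)=[N:2][S:6][CH2:5]2)c1`, C3-C1 forms and S6-C5 forms. Here the carbon that carries the fluorinated ring is joined to C3, and C5 stands between C1 and S6. Each path makes two new bonds, and in each product C1-C5 drops to a single bond. The phenyl ring stays on C3 in both products.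

Three questions are open. How far have the new bonds come at each transition state? How high is each barrier? And once the barriers stand side by side, what sets the two transition states apart?

For the new bonds, the measure matters: bond orders are Wiberg bond orders in the IAO basis, at B3LYP-D3(BJ)/def2-SVP. Follow the pairing that puts the fluorinated ring's carbon on sulfur up to its saddle point: C3-C5 has made 29% of its change in bond order at the transition state of the substituted carbon at sulfur path, and S6-C1 has made 21% of its change in bond order. Now take the other pairing, where that carbon meets C3: C3-C1 has made 29% of its change in bond order at the transition state of the substituted carbon at carbon path, and S6-C5 has made 38% of its change in bond order.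

Next come the energies. The level is ωB97M-V/def2-TZVP//B3LYP-D3(BJ)/def2-SVP in the gas phase, the energies are given in electronic energy and a barrier is counted from the separated molecules, unless something else is named. With both paths starting from one pair of molecules, the calculation sets their barriers side by side: from the substituted carbon at sulfur path to the substituted carbon at carbon path the barrier in electronic energy above the separated molecules at ωB97M-V/def2-TZVP//B3LYP-D3(BJ)/def2-SVP in the gas phase goes down by 2.7 kcal/mol, from 7.9 kcal/mol to 5.2 kcal/mol. On these numbers, the substituted carbon at carbon path is favoured over the substituted carbon at sulfur path, of the paths computed.

What, then, sets the two transition states apart? One question is where each stands along its path, and here the transition state is early in both paths. The new bonds give a second measure at the two saddle points: the mean share of their change in bond order that the two forming bonds have made at the transition state of the substituted carbon at sulfur path, 25%, is smaller than that at the transition state of the substituted carbon at carbon path, 33%. How evenly have the two new bonds come along on each path? The synchronicity at the transition state of the substituted carbon at sulfur path, 0.84, and that at the transition state of the substituted carbon at carbon path, 0.87, are about the same. Do the finished rings separate the paths in energy? The reaction energy in electronic energy between the separate, relaxed molecules of the two sides at ωB97M-V/def2-TZVP//B3LYP-D3(BJ)/def2-SVP in the gas phase on the substituted carbon at sulfur path, -50.6 kcal/mol, and that on the substituted carbon at carbon path, -50.9 kcal/mol, are about the same. And what do the barriers look like at the level used for the geometries? The barrier in electronic energy above the separated molecules at B3LYP-D3(BJ)/def2-SVP in the gas phase on the substituted carbon at sulfur path, 2.8 kcal/mol, and that on the substituted carbon at carbon path, 2.2 kcal/mol, are about the same.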